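I begin with what the forecaster had in front of it. It could see the two structures, the bonds that change, the level and the medium. It could see no number from the calculation.

The step as drawn is `[H]/N=[C:1](/C)[CH:5](C)[C:8](O)=[O:9]>>[H]/N=[C:1](/C)[O:9]/[C:8](O)=[CH:5]\C`.

I read the left side. C1 is the imine carbon, with the nitrogen and a methyl group on it, and C1 is bonded to C5. C5 carries a methyl group and a hydrogen and is bonded to C8. C8 is the acid carbon, with its hydroxyl group and the carbonyl oxygen O9. I read the right side. C1 is now bonded to O9, and C8 is double-bonded to C5. So C1-O9 forms and C5-C1 breaks. C5-C8 rises to a double bond, and C8-O9 drops to a single bond. C1, C5, C8 and O9 are the reacting atoms, and at the transition state they make a ring of four atoms.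

Now the forecast. The forecaster reasoned that this would be one concerted shift of a carbon group across the carboxyl unit. It judged such a shift through a four-membered arrangement to be electronically very unfavorable. The forecaster thought the imine nitrogen could lend some help. It argued that the methyl on C5 and the hydroxyl on C8 should mildly stabilize the developing enol. It reasoned that the cost of breaking a strong carbon-carbon single bond with only a partial carbon-oxygen bond in place should outweigh all that. The forecaster concluded that this cost should set the barrier.

The forecaster pictured a tight ring with C5-C1 and C1-O9 at similar distances. It reasoned that bonds to oxygen would be shorter, so C1-O9 should come out slightly shorter than C5-C1. The forecaster judged the two changes comparably advanced, so the transition state should sit in the middle of the path.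

I stop there and turn to the calculation. Height comes first. The level is M06-2X/def2-TZVP//B3LYP-D3(BJ)/def2-SVP in the gas phase and the energies are given in electronic energy, unless something else is named; a barrier is counted from the minimum at the reactant end of the path. The calculation gives a 74.1 kcal/mol barrier in electronic energy above the minimum at the reactant end of the path at M06-2X/def2-TZVP//B3LYP-D3(BJ)/def2-SVP in the gas phase. The blind forecast of 58.0 kcal/mol for the barrier in electronic energy above the minimum at the reactant end of the path at M06-2X/def2-TZVP//B3LYP-D3(BJ)/def2-SVP in the gas phase lies 16.1 kcal/mol under the calculated value. For the whole step I have a reaction energy in electronic energy between the minima at the two ends of the path at M06-2X/def2-TZVP//B3LYP-D3(BJ)/def2-SVP in the gas phase that comes to 19.6 kcal/mol.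

Now the breaking bond. I start from C5-C1 measuring 1.53 Å at the reactant end of the path. Then comes C5-C1 measuring 2.59 Å at the transition state. The forecast of 2.05 Å for C5-C1 is 0.54 Å shorter than the calculated value.

Now the forming bond. The new bond ends with C1-O9 measuring 1.39 Å at the product end of the path. The ring has C1-O9 measuring 2.10 Å at the transition state. The forecast of 1.95 Å for C1-O9 is 0.15 Å shorter than the calculated value and counts as a hit.

What motion carries the atoms across? The optimised structure has a single imaginary frequency of 549i cm-1. I look inside the bonds next. By bond order is meant the Wiberg bond order in the IAO basis, by charge the IAO charge, at B3LYP-D3(BJ)/def2-SVP. C1-O9 makes up 78% of the stretching of the two forming and breaking bonds in the imaginary mode. C5-C1 makes up 22% of the stretching of the two forming and breaking bonds in the imaginary mode.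

The ring carries a C1-O9 bond order of 0.20 at the transition state and a C5-C1 bond order of 0.14. The other two ring bonds show a C5-C8 bond order of 1.38 and a C8-O9 bond order of 1.31.

Charges next, each atom beside itself. For the migrating carbon I set C1 with a charge of 0.18 e at the reactant end of the path beside C1 with a charge of 0.36 e at the transition state. The atom it leaves gives C5 with a charge of -0.19 e at the reactant end of the path beside C5 with a charge of -0.33 e at the transition state. The atom it reaches gives O9 with a charge of -0.42 e at the reactant end of the path beside O9 with a charge of -0.56 e at the transition state.

How does the path run? Along the path the bonds change in one stage. Along the path C5-C1 changes before C1-O9. I commit to the progress of each bond. C1-O9 has covered 20% of the way to its product bond order at the transition state. C5-C1 has covered 87% of the way to its product bond order. At the transition state, C1-O9 is less advanced than C5-C1. The two changes lie further apart than the forecaster expected when it judged them comparably advanced. The two forming and breaking bonds have made 53% of their change in bond order on average at the transition state. The blind forecast that the transition state would be central holds: the saddle point is central.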